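Read the drawing before believing anything: `O=c1o[cH:4][cH:8][cH:5][cH:3]1.NC(=O)[CH:1]=[CH2:6]>>NC(=O)[C@@H:1]1[C@@H:4]2OC(=O)[C@@H:3]([CH:5]=[CH:8]2)[CH2:6]1`. In `O=c1[cH:3][cH:5][cH:8][cH:4]o1`, the ring oxygen is bonded to C4 and to the carbonyl carbon, and that carbonyl carbon is bonded to C3. C8 and C5 complete the ring between C4 and C3. In `[CH2:6]=[CH:1]C(N)=O`, C1 carries the amide group and C6 is the methylene end. Two bonds form, C3-C6 and C4-C1. C5-C8 rises to a double bond, while C3-C5 and C8-C4 drop to a single bond, and so does C6-C1. In the drawn product the oxygen and the carbonyl carbon bridge C3 and C4.

As drawn, from left to right, this step is a Diels-Alder reaction of a 2-pyrone with an alkene.

What should these groups do to the timing? The forecaster expected C3-C6 to change before C4-C1 because the methylene end should approach more freely. It reasoned that C1 should lag because the ring oxygen and the carbonyl conjugation would delay the C4-C1 bond. It reasoned that the whole path would run in one stage without an intermediate. The forecaster judged that the transition state should sit about midway along the path. The forecaster assumed a deactivated diene and a moderately activated alkene when it guessed the barrier.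

Two conventions come next. Unless the sentence names something else, read every energy as electronic energy at B3LYP-D3(BJ)/def2-SVP in the gas phase and every barrier as measured from the complex of the two partners. By bond order is meant the Wiberg bond order in the IAO basis.

Pick a point on the climb: how far is C3 from C6, and C4 from C1? 4% into the stretch of the path in which the bonds change, the electronic energy at B3LYP-D3(BJ)/def2-SVP in the gas phase stands at 9.7 kcal/mol above the complex of the two partners; C3-C6 is 2.65 Å long (bond order 0.06), C4-C1 is 2.64 Å long (0.06).

Where does the transition state lie? The transition state comes at 48% of the stretch of the path in which the bonds change. The blind forecast that the transition state would be central holds: early or late is judged here by the bond orders: on average the two forming bonds have come 40% of their way at the transition state (early under 40%, late over 60%), which makes it central; the place on the way, in per cent of the stretch, is a second measure.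

How high does the energy stand there? The calculation comes to a barrier of 24.9 kcal/mol at ωB97M-V/def2-TZVP//B3LYP-D3(BJ)/def2-SVP in the gas phase, in electronic energy, above the complex of the two partners. Beside it stands a barrier of 22.5 kcal/mol at B3LYP-D3(BJ)/def2-SVP in the gas phase, in electronic energy, above the complex of the two partners. The blind forecast of 20.0 kcal/mol for the barrier in electronic energy above the complex of the two partners at B3LYP-D3(BJ)/def2-SVP in the gas phase came out 2.5 kcal/mol too low.

Do C3-C6 and C4-C1 change one after the other? The blind forecast that C3-C6 would change before C4-C1 along the path does not hold: along the path C3-C6 and C4-C1 change together. At the transition state, C3-C6 and C4-C1 are about equally far along.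

And how many stages does the path have? The blind forecast that the path would run in one stage holds: along the path the bonds change in one stage.

Where do C3-C6 and C4-C1 stand past the top? 74% into the stretch of the path in which the bonds change, the electronic energy at B3LYP-D3(BJ)/def2-SVP in the gas phase stands at 12.1 kcal/mol above the complex of the two partners; C3-C6 is 1.95 Å long (bond order 0.72), C4-C1 is 1.90 Å long (0.73). The point at 74% of that stretch is not the path's end: its energy stands 29.6 kcal/mol above the minimum at the product end of the path. The calculation gives a reaction energy of -17.5 kcal/mol at B3LYP-D3(BJ)/def2-SVP in the gas phase, in electronic energy, between the minima at the two ends of the path.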